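`O=[N+]([O-])c1ccc(/[CH:2]=[CH:8]/[O:7][CH2:5][C:9]#[CH:3])cc1>>O=[N+]([O-])c1ccc([C@H:2]([CH:3]=[C:9]=[CH2:5])[CH:8]=[O:7])cc1`

`COc1ccc(/[CH:2]=[CH:8]/[O:7][CH2:5][C:9]#[CH:3])cc1>>COc1ccc([C@H:2]([CH:3]=[C:9]=[CH2:5])[CH:8]=[O:7])cc1`

One class holds both reactions shown: taken from left to right as drawn, either one is a propargyl Claisen-type [3,3]-sigmatropic rearrangement to an allene.

One group tells the two structures apart: a nitro group in the 4-nitrophenyl member, a methoxy group in the 4-methoxyphenyl member. On the left-hand side of each reaction stands an open-chain ether. O7 links C8, one carbon of an alkene, to the methylene carbon C5; the other alkene carbon, C2, bears the benzene ring, and C5 bears an alkyne made up of C9 and its terminal partner C3. On the right-hand side stands an aldehyde carrying an allene: C2 now holds the benzene ring, a hydrogen, the aldehyde carbon C8 and the allene end C3, and the allene runs from C3 through C9 to the methylene end C5. Both members change the same bonds. The right-hand side has a new bond, C2-C3, that the left-hand side lacks, and the left-hand side has O7-C5, which breaks. C8-O7 rises to a double bond and C5-C9 rises to a double bond. C2-C8 drops to a single bond, and C9-C3 goes from a triple to a double bond. The changed group stands on none of these atoms and next to none of them. On both sides it sits on the ring carbon opposite the one bonded to C2.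

Reaction energies are ranked with their signs, the more negative being the lower, and not ranked at 1.0 kcal/mol or less apart; neither the level nor the medium changes: each number is a reaction energy at B3LYP-D3(BJ)/def2-SVP in the gas phase; the four numbers rest on the structures optimised at B3LYP-D3(BJ)/def2-SVP, on which the harmonic frequencies are computed at the same level; for both members the reaction energy is taken between the reactant and the product, each at its lowest located minimum, right-hand side less left-hand side; in the free energies the temperature is 298.15 K and each molecule is an ideal gas at 1 atm.

Taken in electronic energy, the reaction energy is -18.1 kcal/mol in the 4-nitrophenyl member's case and -20.4 kcal/mol in the 4-methoxyphenyl member's; the 4-methoxyphenyl member's reaction energy is the lower of the two, by 2.3 kcal/mol.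

The 4-nitrophenyl member has a reaction energy of -19.5 kcal/mol in free energy, the 4-methoxyphenyl member one of -21.4 kcal/mol; the two differ by 1.9 kcal/mol, with the 4-methoxyphenyl member the lower.

The 4-methoxyphenyl member's reaction energy less the 4-nitrophenyl member's equals the energy of an exchange on paper, in which the 4-methoxyphenyl member's reaction runs forwards and the 4-nitrophenyl member's backwards.

The shifts from electronic energy to free energy are -1.4 kcal/mol (the 4-nitrophenyl member) and -1.0 kcal/mol (the 4-methoxyphenyl member); the difference was -2.3 kcal/mol and becomes -1.9 kcal/mol: a change of 0.4 kcal/mol.

From 54 reactions of this class 79 pairs were formed and counted: the median sizes are 1.2 kcal/mol for the shift of a reaction energy and 0.9 kcal/mol for the change of a difference; in eight pairs out of ten the change stays at 1.5 kcal/mol or less; 69 pairs can be ranked in electronic energy, and in free energy the ranking is unchanged in 67, reversed in none and lost, as too close, in 2; this pair was itself counted.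

If a further pair from the class is to be judged, no correction is applied: the difference in electronic energy is taken over in free energy, and eight times out of ten that misses by 1.5 kcal/mol or less; the ranking is kept in 67 of 69 ranked pairs; for a single reaction energy the median shift is 1.2 kcal/mol, above the difference's 0.9 kcal/mol yet under two times that; what is measured is the change of the kind of energy, not the error of the harmonic treatment.

In this pair the difference changes by 0.4 kcal/mol, within the rule's 1.5 kcal/mol; and the 4-methoxyphenyl member keeps the lower reaction energy from electronic energy to free energy.

How often such an estimate holds was counted on some computed cases of the class; for further cases it may hold less often.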